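`C[N:4]1[C@H]2[C@H]3C[C@@H:7]1[C@H:8]32`

Notes to self on the ring opening of the tricyclic amine. The bond to be broken is C7-C8, and nothing new has to be made between atoms that were apart. The other change sits next door: N4-C7 gains double-bond character, drawn as a plain single bond in the reactant and as an iminium double bond in the product.

Reactant with labels: `C[N:4]1[C@H]2[C@H]3C[C@@H:7]1[C@H:8]32`. Product with labels: `C[N+:4]1=[CH:7]C[C@@H]2[C@H]1[CH-:8]2`. Whole step: `C[N:4]1[C@H]2[C@H]3C[C@@H:7]1[C@H:8]32>>C[N+:4]1=[CH:7]C[C@@H]2[C@H]1[CH-:8]2`.

What the drawings say. N4 carries the methyl group and is bonded to C7. C7 is a ring carbon with one hydrogen, bonded to N4, to a methylene carbon and to C8. C8 also has one hydrogen and belongs to a three-membered carbon ring. In the product N4 has a formal positive charge and C8 a formal negative charge, and C8 still sits in a three-membered carbon ring. So the molecule goes from neutral throughout to charge-separated, by the drawing at least.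

Questions I want answered as I walk the path. How long is C7-C8 at the start of the stretch where the bonds change, and what has the molecule paid in energy by then? Where on that stretch does the transition state lie? How high is the top? What is left of C7-C8 on the product side?

Conventions, so I do not mix things up later: barriers are counted from the minimum at the reactant end of the path; unless something else is named they are given in electronic energy, in the gas phase, at B3LYP-D3(BJ)/def2-SVP. Also, the bond orders are of Wiberg's kind, in the IAO basis.

Start of the stretch. The thing to look at is the distance between C7 and C8 and the order of that bond. In the calculation, at 4% of the stretch of the path in which the bonds change the electronic energy at B3LYP-D3(BJ)/def2-SVP in the gas phase is 16.6 kcal/mol above the minimum at the reactant end of the path, with C7-C8 at 1.79 Å (bond order 0.91).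

Next, the shape of the path. Does anything happen in separate episodes? According to the computed profile, along the path the bonds change in one stage.

Then the position of the top. Walking along the same coordinate, the transition state lies at 42% of the stretch of the path in which the bonds change. For the progress of the bond itself, C7-C8 is half changed at 39% of that stretch. On the usual classification, judged by how far the bond changes have come, the transition state is central.

Now the height. The path's own top corresponds to a barrier in electronic energy above the minimum at the reactant end of the path at B3LYP-D3(BJ)/def2-SVP in the gas phase that comes to 32.8 kcal/mol. A single-point check on the same geometries yields a barrier in electronic energy above the minimum at the reactant end of the path at ωB97M-V/def2-TZVP//B3LYP-D3(BJ)/def2-SVP in the gas phase that comes to 39.3 kcal/mol. Note for later: keep these two numbers apart, and quote each with its method.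

Product side. Past the top, the thing to watch is again C7-C8: its length, what remains of its bond order, and the energy of the molecule relative to the reactant minimum. For a point on that side, at 75% of the stretch of the path in which the bonds change the electronic energy at B3LYP-D3(BJ)/def2-SVP in the gas phase is 29.3 kcal/mol above the minimum at the reactant end of the path, with C7-C8 at 2.62 Å (bond order 0.31).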